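`CCC[C:4]([CH:9]=[CH2:8])=[CH2:1].[CH2:5]=[CH2:6]`

I start with the ring. Six atoms take part at the saddle point: C4, C9, C8, C5, C6, C1. I trace it once round and it closes on itself.

Now the molecules. The diene is `C=CC(=C)CCC`, with labels `CCC[C:4]([CH:9]=[CH2:8])=[CH2:1]`. A propyl chain sits on C4. C4 carries the methylene end C1 and is joined to C9, which carries the methylene end C8. The partner is ethene, `[CH2:5]=[CH2:6]`. The product is `CCC[C:4]1=[CH:9][CH2:8][CH2:5][CH2:6][CH2:1]1`.

Which bonds must change? I read them off the drawn structures. C8-C5 forms. C1-C6 forms. Those are the two new bonds. C8-C9 drops to a single bond. C4-C1 drops to a single bond. C5-C6 drops to a single bond. C9-C4 rises to a double bond. Good, every ring atom is used, and the propyl chain stays as it was.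

The saddle point and the minima on both sides were optimised once. Every further level is a single point on those structures. Before any energy I fix the convention: the level is B3LYP-D3(BJ)/def2-SVP in the gas phase and the energies are given in electronic energy, unless something else is named; a barrier is counted from the separated molecules.

My questions. How high is the barrier at the geometry's own level? What do the two other levels make of the same structures? By how much does each differ from the first?

Barriers come now: keeping the structures of the saddle point and of the minima on both sides as B3LYP-D3(BJ)/def2-SVP gave them, the barrier in electronic energy above the separated molecules in the gas phase is 16.2 kcal/mol at B3LYP-D3(BJ)/def2-SVP, 21.3 kcal/mol at M06-2X/def2-TZVP and 22.3 kcal/mol at ωB97M-V/def2-TZVP.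

Next, the reaction energies. At the geometry's own level I find a reaction energy in electronic energy between the separate, relaxed molecules of the two sides at B3LYP-D3(BJ)/def2-SVP in the gas phase that comes to -48.9 kcal/mol. The second level yields a reaction energy in electronic energy between the separate, relaxed molecules of the two sides at M06-2X/def2-TZVP//B3LYP-D3(BJ)/def2-SVP in the gas phase that comes to -46.8 kcal/mol. The third level has a reaction energy in electronic energy between the separate, relaxed molecules of the two sides at ωB97M-V/def2-TZVP//B3LYP-D3(BJ)/def2-SVP in the gas phase that comes to -48.2 kcal/mol.

Now the shifts of the barrier, in the same order of levels. Set against B3LYP-D3(BJ)/def2-SVP, M06-2X/def2-TZVP//B3LYP-D3(BJ)/def2-SVP raises the barrier, counted from the separated molecules, by 5.0 kcal/mol, both in electronic energy in the gas phase. Set against B3LYP-D3(BJ)/def2-SVP, ωB97M-V/def2-TZVP//B3LYP-D3(BJ)/def2-SVP raises the barrier, counted from the separated molecules, by 6.0 kcal/mol, both in electronic energy in the gas phase.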